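Student: Which atoms of these two molecules end up bonded to each other, and what sits at those atoms?

Tutor: Begin with the groups at the reacting atoms. In the alkyne `C1COC(C[C:3]#[CH:9])O1`, C9 bears one hydrogen and C3 bears a methylene group. That methylene carbon is bonded to a ring carbon that carries two oxygens. This saturated ring has five atoms, two oxygens and three carbons. The other molecule, `[N-:7]=[N+:2]=[O:4]`, is an open chain of three atoms with N2 in the middle, N7 at one end and O4 at the other; N7 carries a negative formal charge, N2 a positive one, and O4 none. The product side holds a single molecule, `C1COC(C[c:3]2[n:7][n:2][o:4][cH:9]2)O1`.

The step drawn here, read from left to right, is a 1,3-dipolar cycloaddition of nitrous oxide to an alkyne.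

On the product side, O4-C9 is a new bond and N7-C3 is a new bond. These two links tie both ends of the chain to the two alkyne carbons and close a new ring. That ring has five atoms, in the order C3, N7, N2, O4, C9. The triple bond C9-C3 of the alkyne stands in the product as a bond of this ring. No connection between atoms is gone, and the formal charges on N7 and N2 are absent from the product.

The comparison is of electronic energies in the gas phase; one set of geometries, optimised at B3LYP-D3(BJ)/def2-SVP, serves both levels; a reaction energy is the difference between the separate, relaxed molecules of the two sides.

At M06-2X/def2-TZVP this step's reaction energy is -43.1 kcal/mol; at ωB97M-V/def2-TZVP it is -46.2 kcal/mol: the reaction energy shifts by -3.1 kcal/mol.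

Over 119 counted steps of this class, the median shift is -3.3 kcal/mol, with eight of ten between -3.9 kcal/mol and -3.0 kcal/mol; among those counted, this step lies inside that span.

For a further step of this class, the estimate of the reaction energy at ωB97M-V/def2-TZVP is the value at M06-2X/def2-TZVP less 3.3 kcal/mol, with a margin of 0.6 kcal/mol (how far that span reaches from its median); what the margin covers is the shift's spread among the counted steps, not the error of either level.

On this step: -43.1 kcal/mol less 3.3 kcal/mol gives -46.4 kcal/mol; the calculation at ωB97M-V/def2-TZVP has -46.2 kcal/mol, a gap of 0.2 kcal/mol, inside the margin; taken over unchanged, the value at M06-2X/def2-TZVP would lie 3.1 kcal/mol from the one at ωB97M-V/def2-TZVP.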